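`[CH:9]#[N+:1][O-:7].CC[C:5](C)=[S:3]`

Both reactions share one partner, `CC[C:5](C)=[S:3]`, whose S3-C5 double bond meets the three-atom chain C9, N1, O7 of the other molecule. For the hydrogen member the step is drawn as `[CH:9]#[N+:1][O-:7].CC[C:5](C)=[S:3]>>CC[C@@:5]1(C)[O:7][N:1]=[CH:9][S:3]1`. Two bonds form, C9-S3 and O7-C5, and a five-membered ring closes that holds C5, O7, N1, C9 and S3. S3-C5 drops to a single bond, and the triple bond C9-N1 ends as a double bond. The vinyl member runs through the same labelled atoms, with `C=CC#[N+][O-]` as its other reactant.

The one change stands on C9, where hydrogen gives way to a vinyl group, and nothing else in the two reactions differs. C9 is an atom that gains a bond, C9-S3. The other new bond, O7-C5, starts at O7, two bonds along the chain from C9. The vinyl group places a carbon-carbon double bond directly on C9, next to the triple bond C9-N1.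

Three questions are open. What does this group do to the barrier of the step? What happens at C9 itself and at S3, the atom it is bonding to? And does anything reach O7-C5, the way the bonds change across the ring, or the energy of the finished product?

Energies here follow one convention: the level is ωB97M-V/def2-TZVP//B3LYP-D3(BJ)/def2-SVP in the gas phase and the energies are given in electronic energy, unless something else is named; a barrier is counted from the separated molecules. In the calculation, from the hydrogen member to the vinyl member the barrier in electronic energy above the separated molecules at ωB97M-V/def2-TZVP//B3LYP-D3(BJ)/def2-SVP in the gas phase goes down by 2.5 kcal/mol, from 5.7 kcal/mol to 3.2 kcal/mol.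

Now the two transition states, taken bond by bond. The charges are IAO charges and the bond orders are of Wiberg's kind, in the IAO basis, at B3LYP-D3(BJ)/def2-SVP. The transition state is early in both members. The group stands on C9. The next bond to ask about is C9-S3. What charge does C9 carry as it meets S3? The calculation shows that the charge on C9 at the transition state of the vinyl member, 0.05 e, is more positive than that at the transition state of the hydrogen member, -0.13 e. On the sulfur end of the same bond, the optimised structures have S3 with a charge of -0.10 e at the transition state of the hydrogen member and S3 with a charge of -0.12 e at the transition state of the vinyl member.

The other new bond, O7-C5, stands away from the group. How far has it come, and how evenly do the bonds change? The two members are about the same in the mean share of their change in bond order that the two forming bonds have made, the charge on O7, the charge on C5 and the synchronicity, all at the transition state.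

Where does the step end? For the computed rings, the reaction energy in electronic energy between the separate, relaxed molecules of the two sides at ωB97M-V/def2-TZVP//B3LYP-D3(BJ)/def2-SVP in the gas phase for the hydrogen member, -48.3 kcal/mol, is higher than that for the vinyl member, -49.6 kcal/mol. For the level of the geometries, the barrier in electronic energy above the separated molecules at B3LYP-D3(BJ)/def2-SVP in the gas phase for the vinyl member, -0.8 kcal/mol, is lower than that for the hydrogen member, 1.7 kcal/mol.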